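`O=c1o[cH:6][cH:4][cH:5][cH:9]1.COB(OC)/[CH:2]=[CH:8]/C`

One thing differs, and I start with it. On C2 of the alkene, one partner carries a dimethoxyboryl group: a boron with two methoxy groups. The other carries an isopropyl group at that same position. Everything else stays as it is. I write out the dimethoxyboryl reaction: `O=c1o[cH:6][cH:4][cH:5][cH:9]1.COB(OC)/[CH:2]=[CH:8]/C>>COB(OC)[C@@H:2]1[C@H:9]2C(=O)O[C@H:6]([CH:4]=[CH:5]2)[C@H:8]1C`. Then the isopropyl one: `O=c1o[cH:6][cH:4][cH:5][cH:9]1.CC(C)/[CH:2]=[CH:8]/C>>CC(C)[C@@H:2]1[C@H:9]2C(=O)O[C@H:6]([CH:4]=[CH:5]2)[C@H:8]1C`.

I read the labels. The ring is the same in both, and so is the methyl group on C8. C9 stands next to the carbonyl carbon, and C6 stands next to the ring oxygen. Two bonds form: C9-C2 and C6-C8. C2-C8, C4-C6 and C5-C9 drop to single bonds. C5-C4 rises to a double bond. The varied group therefore sits directly on a reacting atom, one that acquires a new bond to the ring. C8, the other alkene carbon, is its neighbour.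

That leaves me with three questions. What happens to the barrier? Does the group act on the bond at its own carbon, on the bond at the neighbouring carbon, or on both? Where does the charge sit at each transition state?

I take the energy question now. The level is ωB97M-V/def2-TZVP//B3LYP-D3(BJ)/def2-SVP in the gas phase and the energies are given in electronic energy, unless something else is named; a barrier is counted from the separated molecules. From the isopropyl member to the dimethoxyboryl member the barrier in electronic energy above the separated molecules at ωB97M-V/def2-TZVP//B3LYP-D3(BJ)/def2-SVP in the gas phase goes down by 5.2 kcal/mol, from 22.3 kcal/mol to 17.1 kcal/mol.

Now I look at the two transition states side by side. The charges are IAO charges and the bond orders are of Wiberg's kind, in the IAO basis, at B3LYP-D3(BJ)/def2-SVP. I begin where the group sits, at C2, and the bond to ask about is C9-C2. The two members are about the same in the share of its change in bond order that C9-C2 has made and the charge on C6, all at the transition state.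

I move on to the neighbouring carbon. How far has C6-C8 come in each member? The share of its change in bond order that C6-C8 has made at the transition state of the dimethoxyboryl member, 49%, is larger than that at the transition state of the isopropyl member, 43%.

Next I go to the charges, and I begin again with the carbon that holds the group. The charge on C2 at the transition state of the dimethoxyboryl member, -0.26 e, is more negative than that at the transition state of the isopropyl member, -0.10 e. I step across the alkene to C8, the carbon with the methyl group. The charge on C8 at the transition state of the dimethoxyboryl member, -0.10 e, is more positive than that at the transition state of the isopropyl member, -0.13 e. C9 is the ring carbon that meets C2, and the calculation places -0.18 e on C9 at the transition state of the dimethoxyboryl member and -0.20 e on C9 at the transition state of the isopropyl member there.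

I have seen the transition states, so I go on to the end of the step. Both products have the new ring closed, with the group still on C2. The reaction energy in electronic energy between the separate, relaxed molecules of the two sides at ωB97M-V/def2-TZVP//B3LYP-D3(BJ)/def2-SVP in the gas phase for the dimethoxyboryl member, -27.6 kcal/mol, is higher than that for the isopropyl member, -30.5 kcal/mol.

I return to the barriers once again, this time with the method used for the geometries. The barrier in electronic energy above the separated molecules at B3LYP-D3(BJ)/def2-SVP in the gas phase for the isopropyl member, 18.3 kcal/mol, is higher than that for the dimethoxyboryl member, 12.7 kcal/mol.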